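Read as drawn, the nitrone `C/[CH:9]=[N+:3](/C)[O-:8]` has three heavy atoms in its reacting unit: the carbon C9, the nitrogen N3 and the oxygen O8. C9 bears a methyl group and one hydrogen, N3 bears a methyl group and a formal positive charge, and O8 bears a formal negative charge and no further group. The alkyne `CC(C)OC[C:5]#[CH:4]` offers two carbons joined by a triple bond. C4 at the terminus bears a hydrogen, whereas C5 bears a methylene group linked through an ether oxygen to an isopropyl group.

The two ends of the nitrone can meet the two ends of the alkyne in two ways, and the fork lies in which end of the nitrone reaches C5. On the path named substituted carbon at carbon, `C/[CH:9]=[N+:3](/C)[O-:8].CC(C)OC[C:5]#[CH:4]>>CC(C)OC[C:5]1=[CH:4][O:8][N:3](C)[C@H:9]1C`, C9-C5 forms and O8-C4 forms. On the path named substituted carbon at oxygen, `C/[CH:9]=[N+:3](/C)[O-:8].CC(C)OC[C:5]#[CH:4]>>CC(C)OC[C:5]1=[CH:4][C@@H:9](C)[N:3](C)[O:8]1`, C9-C4 forms and O8-C5 forms. Two bonds form on each path, and C9-N3 drops to a single bond on each. Both products are rings of five atoms with N3 and O8 bonded to each other and a double bond between C4 and C5. The two rings differ in whether C5, with its ether side chain, stands beside O8 or beside C9.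

From these structures the forecaster reasoned that the alkoxymethyl group would act as a weak, roughly neutral substituent. It reasoned that C9 and C4 would carry the largest orbital coefficients of their molecules, and that a bond between them should be the electronically matched one. It argued that the methyl group on C9 and the group on C5 would stand too close in a bond between those two carbons. The forecaster expected that the substituted carbon at oxygen path would have the lower barrier.

Here the level is ωB97M-V/def2-TZVP//B3LYP-D3(BJ)/def2-SVP in the gas phase, energies are told in electronic energy and a barrier is measured from the separated molecules, save where something else is named. The blind forecast that the substituted carbon at oxygen path would have the lower barrier does not hold: the barrier in electronic energy above the separated molecules at ωB97M-V/def2-TZVP//B3LYP-D3(BJ)/def2-SVP in the gas phase on the substituted carbon at oxygen path, 12.9 kcal/mol, and that on the substituted carbon at carbon path, 12.8 kcal/mol, are about the same.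

The two saddle points can now be taken in turn. In each, the reacting atoms C9, N3, O8, C4 and C5 form a ring of five atoms. By bond order is meant the Wiberg bond order in the IAO basis, at B3LYP-D3(BJ)/def2-SVP. Take the substituted carbon at carbon path, where the new bonds are C9-C5 and O8-C4. C9-C5 stands at 32% of its change in bond order at the transition state of the substituted carbon at carbon path, and O8-C4 stands at 30% of its change in bond order. At the transition state of the substituted carbon at carbon path, C9-C5 and O8-C4 are about equally far along. The substituted carbon at oxygen path has C9-C4 and O8-C5 as its new bonds. C9-C4 stands at 35% of its change in bond order at the transition state of the substituted carbon at oxygen path, and O8-C5 stands at 26% of its change in bond order.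

With both saddle points in view, the energies return. The barrier in electronic energy above the separated molecules at ωB97M-V/def2-TZVP//B3LYP-D3(BJ)/def2-SVP in the gas phase of the substituted carbon at carbon path and that of the substituted carbon at oxygen path lie 0.1 kcal/mol apart, which counts as about the same. The substituted carbon at carbon path and the substituted carbon at oxygen path lie too close to name a winner.

What remains is to set the two structures beside each other, one question at a time. Position along the path comes up to begin with: the transition state is early in both paths. Next comes the progress of the forming bonds: the mean share of their change in bond order that the two forming bonds have made at the transition state of the substituted carbon at oxygen path, 30%, and that at the transition state of the substituted carbon at carbon path, 31%, are about the same. The balance between the two forming bonds is a separate question, and here the synchronicity at the transition state of the substituted carbon at carbon path, 0.97, is larger than that at the transition state of the substituted carbon at oxygen path, 0.86. Then the ring products: the reaction energy in electronic energy between the separate, relaxed molecules of the two sides at ωB97M-V/def2-TZVP//B3LYP-D3(BJ)/def2-SVP in the gas phase on the substituted carbon at oxygen path, -50.9 kcal/mol, and that on the substituted carbon at carbon path, -50.0 kcal/mol, are about the same. One further pair of barriers belongs to the same two saddle points: the barrier in electronic energy above the separated molecules at B3LYP-D3(BJ)/def2-SVP in the gas phase on the substituted carbon at oxygen path, 7.6 kcal/mol, and that on the substituted carbon at carbon path, 7.3 kcal/mol, are about the same.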